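The reaction as drawn is `C/[N+:2]([CH2-:6])=[CH:1]\[C:8](C)=O.c1cc([C:7]#[CH:3])co1>>C[N:2]1[CH2:6][C:7](c2ccoc2)=[CH:3][C@H:1]1[C:8](C)=O`. As drawn, from left to right, this step is a 1,3-dipolar cycloaddition of an azomethine ylide to an alkyne. The ylide carries a formal positive charge on N2 and a formal negative charge on its methylene end, C6. N2 also bears a methyl group and a double bond to C1. C1 bears one hydrogen and an acetyl group, whose carbonyl carbon is C8. The alkyne is terminal: C3 bears one hydrogen, and C7 bears a furyl group, attached through a ring carbon that is not adjacent to the ring oxygen. C1-C3 forms between the acetyl-bearing carbon of the ylide and the terminal alkyne carbon. C6-C7 forms between the methylene end and the furyl-bearing alkyne carbon. C3-C7, a triple bond in the alkyne, is a double bond in the product, and C1-N2 drops from a double to a single bond. The product contains a new five-membered ring of N2, C6, C7, C3 and C1 and has no formal charges. C1 is a stereocentre in this ring, and N2 is a neutral tertiary amine nitrogen. Both barriers start from the separated molecules; B3LYP-D3(BJ)/def2-SVP, gas phase, is the level of geometries, harmonic frequencies and energies alike; in this class two molecules meet at the saddle point. The zero-point energy is the vibrational energy left at absolute zero; the saddle point's share less the starting point's is added to the electronic barrier. For this step the calculation gives 3.1 kcal/mol in electronic energy and 3.8 kcal/mol with zero-point energy: its correction is +0.7 kcal/mol. +1.2 kcal/mol is the median correction over 209 of the class's steps, and +0.7 kcal/mol to +1.6 kcal/mol holds four in five of them; the step told here lies at the lower end of that range. With only the electronic barrier of a further step in hand: add 1.2 kcal/mol, keep 0.5 kcal/mol as margin; at least four of five counted steps lay inside. For this step the sum is 4.3 kcal/mol, the computed barrier 3.8 kcal/mol: a gap of 0.5 kcal/mol, inside the margin.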